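In `CO[C:5]1=[C:4](C)[CH2:8][S@:7](=O)[O:6][CH2:2]1`, C5 carries a methoxy group and C4 a methyl group, and the ring's double bond joins these two carbons. Next to them stand the two methylene carbons: C2 on C5, itself bonded to O6, and C8 on C4, itself bonded to S7. S7 bears one further oxygen outside the ring, and O6 links it to C2, so the ring as drawn holds six atoms.

The reaction as drawn is `CO[C:5]1=[C:4](C)[CH2:8][S@:7](=O)[O:6][CH2:2]1>>CO[C:5]([C:4](C)=[CH2:8])=[CH2:2].O=[S:7]=[O:6]`. Which bonds have to change? Two bonds break: C8-S7 and C2-O6. C8-C4 rises to a double bond, and so does C5-C2. C4-C5 drops to a single bond, and O6-S7 gains double-bond character.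

As drawn, from left to right, this step is a retro-hetero-Diels-Alder loss of sulfur dioxide from a sultine to a diene.

Where was the saddle point found? It was optimised, like the minima on both sides, at B3LYP-D3(BJ)/def2-SVP, and every other level here is a single point on those geometries. At the saddle point the reacting atoms form a ring of six atoms, and the shape is exo.

What happens to the barrier of this step when the level is exchanged on the same geometries? What follows is electronic energy at B3LYP-D3(BJ)/def2-SVP in the gas phase, with each barrier counted from the reactant at its lowest located minimum, wherever nothing else is named. Two of the other levels carry the same functional with another basis set. From B3LYP-D3(BJ)/def2-SVP to B3LYP-D3(BJ)/6-31G(d)//B3LYP-D3(BJ)/def2-SVP the barrier, counted from the reactant at its lowest located minimum, moves by 0.8 kcal/mol: the two values count as about the same; both barriers are in electronic energy in the gas phase. From B3LYP-D3(BJ)/def2-SVP to B3LYP-D3(BJ)/def2-TZVP//B3LYP-D3(BJ)/def2-SVP the barrier, counted from the reactant at its lowest located minimum, falls by 4.2 kcal/mol; both barriers are in electronic energy in the gas phase. Two further levels bring in other functionals. From B3LYP-D3(BJ)/def2-SVP to M06-2X/6-31G(d)//B3LYP-D3(BJ)/def2-SVP the barrier, counted from the reactant at its lowest located minimum, rises by 9.3 kcal/mol; both barriers are in electronic energy in the gas phase. From B3LYP-D3(BJ)/def2-SVP to ωB97X-D/def2-TZVP//B3LYP-D3(BJ)/def2-SVP the barrier, counted from the reactant at its lowest located minimum, rises by 4.4 kcal/mol; both barriers are in electronic energy in the gas phase.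

How high, then, is the barrier at each level? One set of structures, the saddle point and the minima on both sides as optimised at B3LYP-D3(BJ)/def2-SVP, gives a barrier in electronic energy above the reactant at its lowest located minimum in the gas phase of 19.6 kcal/mol at B3LYP-D3(BJ)/def2-SVP, 18.8 kcal/mol at B3LYP-D3(BJ)/6-31G(d), 15.4 kcal/mol at B3LYP-D3(BJ)/def2-TZVP, 28.9 kcal/mol at M06-2X/6-31G(d) and 24.0 kcal/mol at ωB97X-D/def2-TZVP.

What separates the two sides of the reaction, the sultine on one and the diene with sulfur dioxide on the other? The geometry's own level yields an 11.3 kcal/mol reaction energy at B3LYP-D3(BJ)/def2-SVP in the gas phase, in electronic energy, between the separate, relaxed molecules of the two sides. Taking the levels in the same order, the calculation next arrives at a 10.5 kcal/mol reaction energy at B3LYP-D3(BJ)/6-31G(d)//B3LYP-D3(BJ)/def2-SVP in the gas phase, in electronic energy, between the separate, relaxed molecules of the two sides. Then stands a 0.9 kcal/mol reaction energy at B3LYP-D3(BJ)/def2-TZVP//B3LYP-D3(BJ)/def2-SVP in the gas phase, in electronic energy, between the separate, relaxed molecules of the two sides. With the first of the other functionals comes a 15.8 kcal/mol reaction energy at M06-2X/6-31G(d)//B3LYP-D3(BJ)/def2-SVP in the gas phase, in electronic energy, between the separate, relaxed molecules of the two sides. The remaining level yields a 2.6 kcal/mol reaction energy at ωB97X-D/def2-TZVP//B3LYP-D3(BJ)/def2-SVP in the gas phase, in electronic energy, between the separate, relaxed molecules of the two sides.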